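`N#Cc1cccc([C@H:5]2[CH:2]=[CH:1][CH2:8][C:4](=O)[O:7]2)c1`

Look at C8-C4 and C5-O7 in `N#Cc1cccc([C@H:5]2[CH:2]=[CH:1][CH2:8][C:4](=O)[O:7]2)c1>>N#Cc1cccc(/[CH:5]=[CH:2]\[CH:1]=[CH2:8])c1.O=[C:4]=[O:7]`: these two bonds have to break.

The step drawn here, read from left to right, is a retro-hetero-Diels-Alder loss of carbon dioxide from a 3,6-dihydro-2-pyranone to a diene.

What is the reactant? It is a six-membered ring of C5, C2, C1, C8, C4 and O7, a cyclic ester with its carbonyl group at C4. C5 is the stereocentre: it carries one hydrogen and an aryl ring, and that aryl ring bears a cyano group meta to C5. C2 and C1 are the two alkene carbons, each with one hydrogen, and C8 is a methylene between C1 and C4.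

Does any new bond have to join atoms that start apart? No: every other change lies between atoms already bonded. C2-C5 rises to a double bond, C8-C1 rises to a double bond, and C1-C2 drops to a single bond. The chain C5, C2, C1, C8 is the diene, with C8 as a methylene end and the aryl ring on C5, cis to C1 across the C2-C5 double bond.

What becomes of the remaining atoms? O7-C4 rises to a double bond, and C4 with its two oxygens is the carbon dioxide.

The level is B3LYP-D3(BJ)/def2-SVP throughout, and the kind of energy is electronic; barriers are heights above the reactant at its lowest located minimum; nothing was optimised in a solvent model: the gas-phase geometries are kept, and the energy in such a model is computed on them as they are. This step has a barrier of 38.3 kcal/mol in the gas phase and one of 35.9 kcal/mol in a conductor-like polarizable continuum model of acetonitrile, a shift of -2.4 kcal/mol with the change of medium. Taking the 493 counted steps of the class together, the barrier shifts by a median of -2.4 kcal/mol, in eight of ten steps by -4.2 kcal/mol to -0.8 kcal/mol; this step belongs to those counted and lies within that span. For a further step that belongs to this class, the class's rule gives that step's barrier in the conductor-like model of acetonitrile as the one in the gas phase less 2.4 kcal/mol, the margin being 1.8 kcal/mol, the span's greatest distance from the median; such a margin leaves the continuum model's own error aside; at 1.8 kcal/mol the margin is over half of the median's 2.4 kcal/mol: the rule says which way the barrier shifts rather than how far. For the step at hand, 38.3 kcal/mol less 2.4 kcal/mol gives 35.9 kcal/mol, the very value computed in the conductor-like model of acetonitrile, to the tenth; the barrier in the gas phase, left as it is, lies 2.4 kcal/mol from the value computed in the conductor-like model of acetonitrile. B3LYP-D3(BJ)/def2-SVP puts this step's gas-phase barrier too low: on the same geometries ωB97M-V/def2-TZVP gives 46.0 kcal/mol.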